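`COC(=O)[C:8](C#N)=[N+:4]=[N-:9].O=[N+]([O-])[CH:5]=[CH2:2]`

Two new bonds have to be made here: C8-C2 forms and N9-C5 forms. No bond is broken outright. The partners are the diazo compound `COC(=O)[C:8](C#N)=[N+:4]=[N-:9]` and the nitroalkene `O=[N+]([O-])[CH:5]=[CH2:2]`. In the diazo compound C8 carries the ester group and the cyano group and is joined to N4, which in turn is joined to the terminal N9. In the nitroalkene C5 carries the nitro group and C2 is the methylene end. C8 bonds to the methylene carbon and N9 bonds to the nitro-bearing carbon, and the product is `COC(=O)[C@:8]1(C#N)[N:4]=[N:9][C@@H:5]([N+](=O)[O-])[CH2:2]1`, a five-membered ring in which C8, N4, N9, C5 and C2 are linked in that sequence. As drawn, C8-N4 drops to a single bond, and C2-C5 drops to a single bond as well.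

At the saddle point the reacting atoms form a ring of five atoms, and the calculation describes the ester carbonyl group as s-trans to the reacting C8-N4 double bond. The saddle point and the minima on both sides of it were optimised at B3LYP-D3(BJ)/def2-SVP; every other level is a single point on those geometries.

For someone who wants to read a barrier out of a paper, the open questions are practical ones. How high is the barrier for this ring closure? How far does that number differ from one level to another?

Before any energy is quoted, the convention: the level is B3LYP-D3(BJ)/def2-SVP in the gas phase and the energies are given in electronic energy, unless something else is named; a barrier is counted from the separated molecules.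

The shifts come ahead of the barriers. Keeping the small basis set, set against B3LYP-D3(BJ)/def2-SVP, PBE0-D3(BJ)/def2-SVP//B3LYP-D3(BJ)/def2-SVP moves the barrier, counted from the separated molecules, by 0.9 kcal/mol, which counts as about the same, both in electronic energy in the gas phase. With the starting method kept and the basis set changed, set against B3LYP-D3(BJ)/def2-SVP, B3LYP-D3(BJ)/def2-TZVP//B3LYP-D3(BJ)/def2-SVP raises the barrier, counted from the separated molecules, by 3.1 kcal/mol, both in electronic energy in the gas phase. Next in the series, set against B3LYP-D3(BJ)/def2-SVP, M06-2X/def2-TZVP//B3LYP-D3(BJ)/def2-SVP raises the barrier, counted from the separated molecules, by 6.0 kcal/mol, both in electronic energy in the gas phase. Then, set against B3LYP-D3(BJ)/def2-SVP, ωB97M-V/def2-TZVP//B3LYP-D3(BJ)/def2-SVP raises the barrier, counted from the separated molecules, by 4.3 kcal/mol, both in electronic energy in the gas phase. For the remaining level, set against B3LYP-D3(BJ)/def2-SVP, ωB97X-D/6-311+G(d,p)//B3LYP-D3(BJ)/def2-SVP raises the barrier, counted from the separated molecules, by 4.3 kcal/mol, both in electronic energy in the gas phase.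

Now the barriers themselves. The starting point is a barrier in electronic energy above the separated molecules at B3LYP-D3(BJ)/def2-SVP in the gas phase that comes to 14.7 kcal/mol. The single point that comes next yields a barrier in electronic energy above the separated molecules at PBE0-D3(BJ)/def2-SVP//B3LYP-D3(BJ)/def2-SVP in the gas phase that comes to 13.8 kcal/mol. After that the computed value is a barrier in electronic energy above the separated molecules at B3LYP-D3(BJ)/def2-TZVP//B3LYP-D3(BJ)/def2-SVP in the gas phase that comes to 17.8 kcal/mol. The fourth entry is a barrier in electronic energy above the separated molecules at M06-2X/def2-TZVP//B3LYP-D3(BJ)/def2-SVP in the gas phase that comes to 20.7 kcal/mol. The calculation then finds a barrier in electronic energy above the separated molecules at ωB97M-V/def2-TZVP//B3LYP-D3(BJ)/def2-SVP in the gas phase that comes to 19.0 kcal/mol. The series closes with a barrier in electronic energy above the separated molecules at ωB97X-D/6-311+G(d,p)//B3LYP-D3(BJ)/def2-SVP in the gas phase that comes to 19.0 kcal/mol.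

What does the ring closure give back once both bonds are in place? On the optimised structures the answer is a reaction energy in electronic energy between the separate, relaxed molecules of the two sides at B3LYP-D3(BJ)/def2-SVP in the gas phase that comes to -20.2 kcal/mol. In the same sequence of levels comes a reaction energy in electronic energy between the separate, relaxed molecules of the two sides at PBE0-D3(BJ)/def2-SVP//B3LYP-D3(BJ)/def2-SVP in the gas phase that comes to -27.8 kcal/mol. It is succeeded by a reaction energy in electronic energy between the separate, relaxed molecules of the two sides at B3LYP-D3(BJ)/def2-TZVP//B3LYP-D3(BJ)/def2-SVP in the gas phase that comes to -15.4 kcal/mol. The next single points produce a reaction energy in electronic energy between the separate, relaxed molecules of the two sides at M06-2X/def2-TZVP//B3LYP-D3(BJ)/def2-SVP in the gas phase that comes to -21.2 kcal/mol. Then there is a reaction energy in electronic energy between the separate, relaxed molecules of the two sides at ωB97M-V/def2-TZVP//B3LYP-D3(BJ)/def2-SVP in the gas phase that comes to -25.9 kcal/mol. The final entry is a reaction energy in electronic energy between the separate, relaxed molecules of the two sides at ωB97X-D/6-311+G(d,p)//B3LYP-D3(BJ)/def2-SVP in the gas phase that comes to -24.8 kcal/mol.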